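Which bonds change when this diazo compound meets this imine, and what does the path look like?

Start at the reactant end of the path, with every bond still as drawn, and read the reaction from left to right: `C[CH:3]=[N+:5]=[N-:9].C/[N:7]=[CH:2]/CC(F)(F)F>>C[C@H:3]1[N:5]=[N:9][N:7](C)[C@H:2]1CC(F)(F)F`. As drawn, from left to right, this step is a 1,3-dipolar cycloaddition of a diazo compound to an imine.

Take the diazo compound, `C[CH:3]=[N+:5]=[N-:9]`. C3 carries a methyl group and one hydrogen, and it is joined by a double bond to N5. N5 is joined by a double bond to the end atom N9. As drawn, N5 has a formal positive charge and N9 a formal negative charge.

Now the imine, `C/[N:7]=[CH:2]/CC(F)(F)F`. C2 carries one hydrogen and a methylene group, and that methylene group bears the trifluoromethyl group. C2 is joined by a double bond to N7, and N7 carries a methyl group.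

Now compare the right-hand side, `C[C@H:3]1[N:5]=[N:9][N:7](C)[C@H:2]1CC(F)(F)F`. C3 is joined to C2 and N9 is joined to N7, so the atoms C3, N5, N9, N7 and C2 lie in one ring of five atoms. Two bonds form, C3-C2 and N9-N7. C3-N5 drops to a single bond. C2-N7 drops to a single bond. In the product as drawn, N5 and N9 carry no formal charge.

That much the drawings tell us. What they leave open is the energy and the geometry along the way, so we turn to the calculation. Two conventions come with its numbers. Unless something else is named, an energy here is an electronic energy at B3LYP-D3(BJ)/def2-SVP in the gas phase, and a barrier is counted from the complex of the two partners. By bond order is meant the Wiberg bond order in the IAO basis, by charge the IAO charge.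

Where on the path does the transition state lie? The transition state comes at 42% of the stretch of the path in which the bonds change. Keep your eye on C3-C2 and N9-N7. 42% into the stretch of the path in which the bonds change, the electronic energy at B3LYP-D3(BJ)/def2-SVP in the gas phase stands at 20.0 kcal/mol above the complex of the two partners; C3-C2 is 2.11 Å long (bond order 0.44), N9-N7 is 2.19 Å long (0.31).

How high is the barrier? The calculation finds a barrier of 20.0 kcal/mol in electronic energy above the complex of the two partners at B3LYP-D3(BJ)/def2-SVP in the gas phase. Beside it stands a barrier of 21.5 kcal/mol in electronic energy above the complex of the two partners at ωB97M-V/def2-TZVP//B3LYP-D3(BJ)/def2-SVP in the gas phase.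

How far have the bond changes come at the transition state? Judged by how far the bond changes have come at the transition state, 36% on average (under 40% early, over 60% late), the transition state is early; the per cent of the stretch says where it lies on the way, which is another measure. Along the path the bonds change in one stage.

Look again at C3-C2 and N9-N7, with the same two distances in view. 74% into the stretch of the path in which the bonds change, the electronic energy at B3LYP-D3(BJ)/def2-SVP in the gas phase stands at 3.4 kcal/mol above the complex of the two partners; C3-C2 is 1.67 Å long (bond order 0.89), N9-N7 is 1.85 Å long (0.71). The point at 74% of that stretch is not the path's end: its energy stands 25.2 kcal/mol above the minimum at the product end of the path. The step has a reaction energy in electronic energy between the minima at the two ends of the path at B3LYP-D3(BJ)/def2-SVP in the gas phase that comes to -21.8 kcal/mol.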